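`C[CH3:2].[H]/[N:8]=[C:6](\N)[C:3](C)=[C:7]=C`

The ring of atoms in which the bonds change holds six members at the saddle point, C2, H2, N8, C6, C3 and C7, in this reaction: `C[CH3:2].[H]/[N:8]=[C:6](\N)[C:3](C)=[C:7]=C>>C=[C:7]([C:3](C)=[C:6](N)[NH2:8])[CH2:2]C`. In this step a carbon-carbon bond forms, a hydrogen-nitrogen bond forms, a carbon-hydrogen bond breaks, a carbon-carbon single bond becomes a double bond, a carbon-carbon double bond becomes a single bond and a carbon-nitrogen double bond becomes a single bond; the steps of its class, steps that start from two molecules, taken from a public data set and computed anew, all share this pattern of bonds between the same elements. Of a structure only the changing bonds, and which of them have an atom in common, decide on membership; 9 non-hydrogen atoms is the largest member's size. One molecule is ethane, `C[CH3:2]`, and its reacting carbon C2 carries a methyl group and three hydrogens, one of them H2. The other molecule, `[H]/[N:8]=[C:6](\N)[C:3](C)=[C:7]=C`, is an allene with an amidine on one end. C7 is the central allene carbon, double-bonded to C3 on one side and to a terminal methylene on the other. C3 carries a methyl group and is singly bonded to C6. C6 carries an amino group and a double bond to N8, and N8 bears one hydrogen. The C2-H2 bond breaks, the N8-H2 bond forms on the nitrogen, and the C2-C7 bond forms at the central allene carbon. C6-N8 drops to a single bond, C6-C3 rises to a double bond, and C3-C7 drops to a single bond. The product, `C=[C:7]([CH2:2]C)[C:3](C)=[C:6](N)[NH2:8]`, carries a new ethyl group on C7, with C2 as its methylene carbon, and two amino groups on C6, one of them N8 with the former H2 as its second hydrogen. B3LYP-D3(BJ)/def2-SVP, gas phase, for energies, geometries and harmonic frequencies alike; in this class two molecules meet at the saddle point, and both barriers count from the separated molecules. The energy that vibrations keep at absolute zero, the zero-point energy, differs between starting point and saddle point: that difference is added to the electronic barrier. This step has an electronic barrier of 44.8 kcal/mol; with zero-point energy it stands at 42.8 kcal/mol: a correction of -2.0 kcal/mol. 48 steps counted for the class: a median correction of -1.2 kcal/mol, four in five between -2.0 kcal/mol and -0.3 kcal/mol; this step's correction lies at the lower end of that range. Taking 1.2 kcal/mol off the electronic barrier of each of these steps gave the one with zero-point energy to within 0.9 kcal/mol in at least four cases in five: the margin to keep. Tried on this step: 44.8 kcal/mol with 1.2 kcal/mol taken off comes to 43.6 kcal/mol; the calculation gives 42.8 kcal/mol: 0.8 kcal/mol off, inside the margin. B3LYP-D3(BJ)/def2-SVP puts this step's electronic barrier too low: on the same geometries ωB97M-V/def2-TZVP gives 51.8 kcal/mol.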